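In `C/[N:2]=[C:9](\O)[C:3](=[O:6])[NH:1]O>>C[N:2]([C:9](O)=[C:3]=[O:6])[NH:1]O` the bond to be made is N1-N2 and the bond to be broken is N1-C3. In this step, as in every member of its class, a nitrogen-nitrogen bond forms, a carbon-nitrogen bond breaks, a carbon-carbon single bond becomes a double bond and a carbon-nitrogen double bond becomes a single bond; the members are steps that start from one molecule, all from a public data set and recomputed here. The sorting looks at the changing bonds and at which of them share an atom, at nothing beyond in the molecule; the members hold up to 9 non-hydrogen atoms. The reactant is an open-chain molecule with eight non-hydrogen atoms and no ring. N2 carries a methyl group and is doubly bonded to C9, which bears a hydroxyl group and is joined by a single bond to C3. C3 is a carbonyl carbon: it holds O6 by a double bond, and its remaining single bond goes to N1, which carries one hydrogen and a hydroxyl group. N1 shifts from C3 to N2, across C9. C3-C9 rises to a double bond and C9-N2 drops to a single bond. At the saddle point N1, N2, C9 and C3 form a four-membered ring, and O6 lies outside it. New in the product are a ketene unit, in which C3 is doubly bonded to both C9 and O6, and a nitrogen-nitrogen single bond. N2 now bears three single bonds, to the methyl group, to C9 and to N1, and C3 bears no nitrogen. Measured from the minimum at the reactant end of the path, the two barriers share one level, B3LYP-D3(BJ)/def2-SVP in the gas phase, which also gave geometries and harmonic frequencies; in this class one molecule passes through the saddle point. A barrier with zero-point energy is the electronic barrier plus the change in the energy that vibrations retain at absolute zero. -1.9 kcal/mol: that is the correction of this step, whose barrier is 98.5 kcal/mol in electronic energy and 96.6 kcal/mol with zero-point energy. Over 56 counted steps of the class: a median correction of -2.1 kcal/mol, -2.8 kcal/mol to -1.5 kcal/mol for four in five; this step's correction lies inside that range. A margin of 0.7 kcal/mol around the electronic barrier less 2.1 kcal/mol took in at least four in five of these steps: keep it for a further step. Applied here the rule yields 96.4 kcal/mol, the calculation 96.6 kcal/mol; that leaves 0.2 kcal/mol, which is inside the margin.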